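The trifluoromethoxy member: `c1ccc([C:8]#[N+:7][S-:5])cc1.FC(F)(F)OC[C:3]#[CH:1]>>FC(F)(F)OC[c:3]1[c:8](-c2ccccc2)[n:7][s:5][cH:1]1`. The trifluoromethyl member: `c1ccc([C:8]#[N+:7][S-:5])cc1.FC(F)(F)C[C:3]#[CH:1]>>FC(F)(F)C[c:3]1[c:8](-c2ccccc2)[n:7][s:5][cH:1]1`.

The two reactions shown share their class: either one, taken from left to right as drawn, is a 1,3-dipolar cycloaddition of a nitrile sulfide to an alkyne.

Same in both members: the left-hand side holds two molecules. One is the nitrile sulfide, a chain of C8, N7 and S5 with a phenyl ring on C8. The other is the alkyne, with C1 as its hydrogen-bearing end and C3 carrying a methylene carbon. The right-hand side holds one molecule, built on a five-membered ring; in ring order its atoms are S5, C1, C3, C8 and N7. Two bonds form, the same two in both members: C8-C3 and S5-C1. No bond between labelled atoms is gone. The left-hand side draws C8-N7 and C3-C1 as triple bonds, the right-hand side draws both as ring bonds. On the left-hand side N7 carries a formal positive charge and S5 a formal negative one; on the right-hand side neither atom has a formal charge.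

One group changes. The trifluoromethoxy member has a trifluoromethoxy group on the methylene carbon, bonded through its oxygen; the trifluoromethyl member has a trifluoromethyl group there, bonded through its carbon. The methylene carbon is bonded to C3 on both sides, an alkyne carbon on the left and a ring carbon on the right. So the changed group stands neither on an atom whose bonds change nor next to one: the methylene carbon lies between it and C3.

Right-hand side less left-hand side, taken between the separate, relaxed molecules of the two sides: that is either member's reaction energy; the same structures, those optimised in the gas phase, are used in both media; the reaction energies compared are electronic ones, from the single level B3LYP-D3(BJ)/def2-SVP; two reaction energies within 1.0 kcal/mol of each other are too close to call; otherwise the more negative one is named as the lower.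

In the gas phase the reaction energy of the trifluoromethoxy member is -81.9 kcal/mol and that of the trifluoromethyl member -80.6 kcal/mol: the trifluoromethoxy member is lower in reaction energy by 1.3 kcal/mol.

In a conductor-like polarizable continuum model of toluene, -80.0 kcal/mol is computed as the reaction energy of the trifluoromethoxy member, -78.6 kcal/mol as that of the trifluoromethyl member; the two differ by 1.4 kcal/mol, with the trifluoromethoxy member the lower.

The difference, the trifluoromethyl member's reaction energy less the trifluoromethoxy member's, is itself a reaction energy: that of a formal exchange, the trifluoromethyl member's reaction run forwards and the trifluoromethoxy member's run backwards.

On going from the gas phase to the conductor-like model of toluene the reaction energy of the trifluoromethoxy member shifts by +1.9 kcal/mol, the one of the trifluoromethyl member by +2.0 kcal/mol; the difference reads +1.3 kcal/mol in the gas phase and +1.4 kcal/mol in the conductor-like model of toluene and so changes by 0.1 kcal/mol.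

The count for this class covers 434 pairs built from 325 reactions: signs aside, the median is 1.8 kcal/mol for a reaction energy's shift and 0.2 kcal/mol for a difference's change, and 0.5 kcal/mol bounds the change in eight pairs out of ten; a lower member can be named in the gas phase in 229 pairs: in the conductor-like model of toluene the same member is lower in 209, the other in none, and the call is too close in 20; this pair was itself counted for the class.

In the case of one more pair from this class, take the difference as it stands in the gas phase and use that value in the conductor-like model of toluene: eight pairs out of ten stay within 0.5 kcal/mol; the lower member stays the lower in 209 of 229 pairs that can be ranked; single reaction energies are shifted at least twice as much, 1.8 kcal/mol against 0.2 kcal/mol in the median; the counts compare one setting with the other and give no verdict on the continuum model.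

Carried over unchanged, this pair's difference would be off by 0.1 kcal/mol, within the 0.5 kcal/mol allowed; the trifluoromethoxy member stays the lower member, in the gas phase and in the conductor-like model of toluene.

How often such an estimate holds was counted on some computed cases of the class; for further cases it may hold less often.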